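I start with what the forecaster had in front of it. It saw the structures, the bonds that change, the level, the medium and what was asked. It saw no number from the calculation, neither an energy nor a length. So I read the structures the same way. Here is the step as drawn: `C[Si](C)(C)O[C:5](=[CH2:7])[O:1][CH2:8]/[CH:6]=[CH:4]/C#N>>C[Si](C)(C)O[C:5]([CH2:7][C@H:4](C#N)[CH:6]=[CH2:8])=[O:1]`. The step drawn here, read from left to right, is a Claisen-type [3,3]-sigmatropic rearrangement of an allyl vinyl or allyl aryl ether, sulfide or amine.

I walk the chain. C7 is the methylene end, double-bonded to C5. C5 carries O1 and the trimethylsilyloxy group. O1 is tied to C8, C8 is tied to C6, and C6 is double-bonded to C4. C4 carries the cyano group. That gives six atoms in a row: C7, C5, O1, C8, C6, C4. Joining the two ends makes a ring of six. C7-C4 forms. O1-C8 breaks. C5-O1 rises to a double bond, and C8-C6 gains double-bond character. C7-C5 drops to a single bond, and so does C6-C4. What comes out is a silyl ester, with a terminal vinyl group on C4 beside the cyano group.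

Now the forecaster's reasoning, in its order. The forecaster judged C7 to be strongly nucleophilic. The forecaster mistook C4 for the electrophilic end of the alkene, which is in fact C6, the carbon β to the cyano group. It reasoned that this supposed pairing should polarise the shift. The forecaster pictured an attack of C7 on C4 with O1 still largely attached. It thought the cyano group and the silyl ketene acetal should both lower the barrier. The forecaster reasoned that the boat arrangement should add a penalty over a chair. The forecaster expected a barrier under that of a plain allyl vinyl ether, raised again by that penalty. For C7-C4 the forecaster expected a fairly tight forming bond. For O1-C8 it expected only a modest stretch from the original length. The forecaster judged that the transition state would be central in progress.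

I take the questions in turn: height, then lengths, then how far the bonds have come. The height needs its convention. Unless something else is named, barriers are counted from the reactant at its lowest located minimum and given in electronic energy, in the gas phase, at ωB97M-V/def2-TZVP//B3LYP-D3(BJ)/def2-SVP. There is one saddle point here, priced by five methods. With the saddle point and the minima on both sides kept as optimised at B3LYP-D3(BJ)/def2-SVP, the barrier in electronic energy above the reactant at its lowest located minimum in the gas phase comes to 23.4 kcal/mol at B3LYP-D3(BJ)/def2-SVP, 24.8 kcal/mol at B3LYP/6-31G(d), 22.0 kcal/mol at B3LYP-D3(BJ)/def2-TZVP, 30.7 kcal/mol at ωB97X-D/def2-SVP and 29.5 kcal/mol at ωB97M-V/def2-TZVP. The blind forecast of 24.0 kcal/mol for the barrier in electronic energy above the reactant at its lowest located minimum at ωB97M-V/def2-TZVP//B3LYP-D3(BJ)/def2-SVP in the gas phase proved 5.5 kcal/mol too low.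

What does a continuum do to the climb? Going from the gas phase to the SMD (solvation model based on density) continuum model of acetonitrile at B3LYP-D3(BJ)/def2-SVP, in electronic energy, moves the barrier, counted from the reactant at its lowest located minimum, by 0.3 kcal/mol: the two values count as about the same. Going from the gas phase to the SMD (solvation model based on density) continuum model of toluene at B3LYP-D3(BJ)/def2-SVP, in electronic energy, moves the barrier, counted from the reactant at its lowest located minimum, by 0.0 kcal/mol: the two values count as about the same. I take the whole step next, from one end to the other, and note a reaction energy of -31.6 kcal/mol between the reactant and the product, each at its lowest located minimum, in electronic energy at ωB97M-V/def2-TZVP//B3LYP-D3(BJ)/def2-SVP in the gas phase.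

Now the saddle point itself. Its six reacting atoms lie roughly as in the boat form of cyclohexane. The optimised structure has a single imaginary frequency of 409i cm-1. The path has a single stage.

The bond being made comes next. Its end point is C7-C4 at 1.55 Å at the product end of the path. I set beside that C7-C4 at 2.53 Å at the transition state. The forecast of 2.12 Å for C7-C4 proved 0.41 Å too short.

Now the bond being lost. Its starting point is O1-C8 at 1.41 Å at the reactant end of the path. Next comes O1-C8 at 1.89 Å at the transition state. The forecast of 1.92 Å for O1-C8 proved 0.03 Å too long, which counts as a hit.

Lengths are one ruler, and bond orders are another. The charges are IAO charges and the bond orders are of Wiberg's kind, in the IAO basis, at B3LYP-D3(BJ)/def2-SVP. The saddle point has a C7-C4 bond order of 0.23 at the transition state and an O1-C8 bond order of 0.46. Around the ring I read a C5-O1 bond order of 1.30 and a C8-C6 bond order of 1.34. Beside them stand a C7-C5 bond order of 1.46 and a C6-C4 bond order of 1.51.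

I check the charges at the oxygen and at the carbon it leaves. For O1 the calculation pairs a charge of -0.35 e on O1 at the reactant end of the path with a charge of -0.44 e on O1 at the transition state. For C8 it pairs a charge of -0.04 e on C8 at the reactant end of the path with a charge of -0.11 e on C8 at the transition state.

Now the motion in the imaginary mode. C7-C4 makes up 32% of the stretching of the two forming and breaking bonds in the imaginary mode. O1-C8 makes up 68% of the stretching of the two forming and breaking bonds in the imaginary mode. Along the path O1-C8 changes before C7-C4.

How far has each bond come? C7-C4 has covered 23% of the way to its product bond order at the transition state. O1-C8 has covered 52% of the way to its product bond order. O1-C8 is further along than C7-C4 at the transition state. That order goes against the forecaster's picture of C7 attacking C4 with O1 still largely attached. On average the two forming and breaking bonds stand at 38% of their change in bond order at the transition state. The blind forecast that the transition state would be central does not hold: the saddle point is early.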